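`CO[C:6](=[CH2:3])[O:8][CH2:9][C:5](c1ccccn1)=[CH2:4]`

The question is what exchanging a 4-pyridyl group for a 2-pyridyl group on C5 does to the barrier of this rearrangement, and what the transition state of each member looks like.

The 2-pyridyl member is drawn as `CO[C:6](=[CH2:3])[O:8][CH2:9][C:5](c1ccccn1)=[CH2:4]>>CO[C:6]([CH2:3][CH2:4][C:5](c1ccccn1)=[CH2:9])=[O:8]`, and the 4-pyridyl reactant is `[CH2:3]=[C:6](OC)[O:8][CH2:9][C:5](=[CH2:4])c1ccncc1`. In both reactants C6 carries a methoxy group, O8 and the methylene end C3, while O8 leads on through C9 to C5. C5 carries the pyridyl ring and the methylene end C4. The two reactants differ in one thing: the nitrogen stands next to the ring carbon attached to C5 in the 2-pyridyl group and opposite that carbon in the 4-pyridyl group. The drawing demands that C3-C4 forms and O8-C9 breaks. C6-O8 and C5-C9 each rise to a double bond, and C3-C6 and C5-C4 each drop to a single bond. The reacting ring is made of C3, C6, O8, C9, C5 and C4. The varied group therefore sits on an atom that keeps its three neighbours, right next to the two carbons where a bond forms and a bond breaks.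

The forecaster reasoned that C5 would carry the least charge of the reacting ring. It reasoned that the closer nitrogen of the 2-pyridyl ring would pull slightly harder and should raise the barrier a little. The forecaster expected a small opposite effect from the same nitrogen, with less ortho contact and a weak attraction between its lone pair and the hydrogens on C9. The forecaster concluded that the two barriers would come out about the same, with a marginal edge to the 2-pyridyl member.

Unless the sentence names something else, read every energy as electronic energy at ωB97M-V/def2-TZVP on geometries from B3LYP-D3(BJ)/def2-SVP in the gas phase and every barrier as measured from the reactant at its lowest located minimum. The blind forecast that the two barriers would come out about the same does not hold: the barrier in electronic energy above the reactant at its lowest located minimum at ωB97M-V/def2-TZVP//B3LYP-D3(BJ)/def2-SVP in the gas phase for the 4-pyridyl member, 23.9 kcal/mol, is higher than that for the 2-pyridyl member, 22.2 kcal/mol. Side by side, the barrier in electronic energy above the reactant at its lowest located minimum at ωB97M-V/def2-TZVP//B3LYP-D3(BJ)/def2-SVP in the gas phase of the 2-pyridyl member lies 1.7 kcal/mol below that of the 4-pyridyl member. Concerning the size of the difference, the blind forecast of 0.5 kcal/mol for the gap between the two barriers in electronic energy above the reactant at its lowest located minimum at ωB97M-V/def2-TZVP//B3LYP-D3(BJ)/def2-SVP in the gas phase came out 1.2 kcal/mol too small.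

The bonds to ask about at the transition state are C3-C4 on one side of C5 and O8-C9 on the other. Bond orders are Wiberg bond orders in the IAO basis, at B3LYP-D3(BJ)/def2-SVP. Comparing the two saddle points, the two members are about the same in the C3-C4 distance, the O8-C9 distance, the mean share of their change in bond order that the two forming and breaking bonds have made and the synchronicity, all at the transition state. As for the position along the path, the transition state is early in both members.

The step ends at `C=C(CCC(=O)OC)c1ccccn1` for the 2-pyridyl member and at `C=C(CCC(=O)OC)c1ccncc1` for the 4-pyridyl member. At that end of the path, the reaction energy in electronic energy between the reactant and the product, each at its lowest located minimum at ωB97M-V/def2-TZVP//B3LYP-D3(BJ)/def2-SVP in the gas phase for the 4-pyridyl member, -37.2 kcal/mol, and that for the 2-pyridyl member, -37.7 kcal/mol, are about the same. For the energies of the optimised geometries themselves, the barrier in electronic energy above the reactant at its lowest located minimum at B3LYP-D3(BJ)/def2-SVP in the gas phase for the 4-pyridyl member, 20.5 kcal/mol, is higher than that for the 2-pyridyl member, 18.8 kcal/mol.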